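`C/[N:5]=[N+:1](\C)[N-:6]C(=O)C(F)(F)F.CC[C:7]#[C:4]C`

The ring in which the bonds change has five atoms, N5, N1 and N6 of one molecule and C4 and C7 of the other, in the step drawn as `C/[N:5]=[N+:1](\C)[N-:6]C(=O)C(F)(F)F.CC[C:7]#[C:4]C>>CC[C:7]1=[C:4](C)[N:6](C(=O)C(F)(F)F)[N:1](C)[N:5]1C`. The step drawn here, read from left to right, is a 1,3-dipolar cycloaddition of an azimine to an alkyne. In `C/[N:5]=[N+:1](\C)[N-:6]C(=O)C(F)(F)F`, N1 carries a methyl group and the formal positive charge. It stands between N5, which carries a second methyl group, and N6, which carries the formal negative charge and the trifluoroacetyl group. In `C[C:4]#[C:7]CC`, C7 bears an ethyl group and C4 a methyl group. Two bonds form, N5-C7 and N6-C4, and the five atoms close into the ring of `CC[C:7]1=[C:4](C)[N:6](C(=O)C(F)(F)F)[N:1](C)[N:5]1C`. In the same drawing, N5-N1 drops to a single bond, C7-C4 is triple on the one side and double on the other, and both formal charges are gone.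

How high does the saddle point of this step lie above the two separated molecules? Is that height one number, or does it depend on the kind of energy quoted? And which way does each kind move it?

A height needs a convention: unless something else is named, an energy here is an electronic energy at ωB97M-V/def2-TZVP on geometries from B3LYP-D3(BJ)/def2-SVP in the gas phase, and a barrier is counted from the separated molecules. The calculation finds a 13.3 kcal/mol barrier in electronic energy above the separated molecules at ωB97M-V/def2-TZVP//B3LYP-D3(BJ)/def2-SVP in the gas phase for this saddle point.

Zero-point energy is the first term to enter, and with it the step shows a 14.5 kcal/mol barrier in electronic energy with zero-point energy above the separated molecules at ωB97M-V/def2-TZVP//B3LYP-D3(BJ)/def2-SVP in the gas phase. Going from electronic energy to electronic energy with zero-point energy at B3LYP-D3(BJ)/def2-SVP in the gas phase raises the barrier, counted from the separated molecules, by 1.2 kcal/mol. Enthalpy comes next, and for it the step has a 13.8 kcal/mol barrier in enthalpy above the separated molecules at ωB97M-V/def2-TZVP//B3LYP-D3(BJ)/def2-SVP in the gas phase. Going from electronic energy to enthalpy at B3LYP-D3(BJ)/def2-SVP in the gas phase moves the barrier, counted from the separated molecules, by 0.4 kcal/mol, which counts as about the same.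

Free energy is the next kind, and the same saddle point now stands at a 29.5 kcal/mol barrier in free energy (harmonic, 1 atm) above the separated molecules at ωB97M-V/def2-TZVP//B3LYP-D3(BJ)/def2-SVP in the gas phase. Going from electronic energy to free energy (harmonic, 1 atm) at B3LYP-D3(BJ)/def2-SVP in the gas phase raises the barrier, counted from the separated molecules, by 16.2 kcal/mol. The treatment of the low modes is the next choice, and the one after Grimme yields a 29.2 kcal/mol barrier in free energy (low modes after Grimme, 1 atm) above the separated molecules at ωB97M-V/def2-TZVP//B3LYP-D3(BJ)/def2-SVP in the gas phase.

The standard state of a free energy names the condition at which each species is taken, and for dissolved molecules a fixed concentration serves as that reference. With that reference, the harmonic treatment has a 27.6 kcal/mol barrier in free energy (harmonic, 1 M) above the separated molecules at ωB97M-V/def2-TZVP//B3LYP-D3(BJ)/def2-SVP in the gas phase. The treatment after Grimme has a 27.3 kcal/mol barrier in free energy (low modes after Grimme, 1 M) above the separated molecules at ωB97M-V/def2-TZVP//B3LYP-D3(BJ)/def2-SVP in the gas phase.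

Where the step leads is the last question. The step has a -48.0 kcal/mol reaction energy in electronic energy between the minima at the two ends of the path at B3LYP-D3(BJ)/def2-SVP in the gas phase. The path closes with a -48.2 kcal/mol reaction energy in electronic energy between the minima at the two ends of the path at ωB97M-V/def2-TZVP//B3LYP-D3(BJ)/def2-SVP in the gas phase.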